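`CC(=O)O[C:9]1=[CH:1][C@@H:2](C)[O:7][C:6](=O)[CH2:4]1`

An acetoxy group sits on C9, attached through its oxygen, and C9 carries a double bond to C1. C2, the neighbour of C1, bears a methyl group and a hydrogen, and it is the one stereocentre of the molecule. C2 is bonded to the ring oxygen O7, and O7 to the carbonyl carbon C6. The methylene carbon C4 links C6 back to C9. The reaction as drawn is `CC(=O)O[C:9]1=[CH:1][C@@H:2](C)[O:7][C:6](=O)[CH2:4]1>>CC(=O)O[C:9](/[CH:1]=[CH:2]\C)=[CH2:4].O=[C:6]=[O:7]`.

What does the ring consist of? Counting C9, C1, C2, O7, C6 and C4 gives a six-membered ring, a lactone with one carbon-carbon double bond.

What leaves it? The right side of the arrow holds carbon dioxide, `O=[C:6]=[O:7]`: its carbon is C6, one oxygen is the ring oxygen O7, and the other is the carbonyl oxygen of the lactone. This unit is tied to the rest of the ring by two bonds, so both must go: C4-C6 breaks and C2-O7 breaks. O7-C6 rises to a double bond in the same step.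

What remains of the other four ring atoms? C4, C9, C1 and C2 stay joined as a chain of four carbons, `[CH2:4]=[C:9](/[CH:1]=[CH:2]\C)OC(C)=O`. C4-C9 rises to a double bond, C1-C2 rises to a double bond, and C9-C1 drops to a single bond. The product is thus a diene: C4 is a methylene end, C9 keeps the acetoxy group, and C2 keeps the methyl group. The stereocentre at C2 is lost, and the new C1-C2 double bond is drawn with C9 and the methyl group cis.

How do these changes lie around the ring? Walking from C9 through C1, C2, O7, C6 and C4 and back, every ring bond changes, and the changes run round in turn: a double bond becomes single, a single bond becomes double, a single bond breaks, a single bond becomes double, a single bond breaks, a single bond becomes double. All six belong to one step, with one saddle point between the ring and the two products.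

How high does that saddle point stand? No structure was relaxed in a solvent: each number there rests on single points at the gas-phase geometries and is set against the gas phase; energies are electronic, at B3LYP-D3(BJ)/def2-SVP, the barrier counted from the minimum at the reactant end of the path; 0.5 kcal/mol or less counts as about the same. In the calculation, the step has a barrier of 40.9 kcal/mol in the gas phase. For acetonitrile, the conductor-like model lowers the barrier by 3.5 kcal/mol; SMD lowers it by 3.0 kcal/mol. For toluene, the conductor-like model lowers the barrier by 1.8 kcal/mol; SMD lowers it by 1.4 kcal/mol. Acetonitrile leaves the barrier 1.7 kcal/mol below where toluene leaves it, both in the conductor-like model.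

By charge is meant the IAO charge. The labelled atoms are the ring atoms C1, C2, C4, C6, O7 and C9 as drawn: at them C4-C6 and C2-O7 break, C4-C9, C1-C2 and O7-C6 rise to double bonds, and C9-C1 drops to a single bond. The labelled atoms bear 0.21 e more charge, whatever its sign, at the transition state than at the reactant end of the path. In every 100 steps computed alike whose labelled atoms bear over 0.10 e more charge, signs aside, at the transition state, acetonitrile in the conductor-like model lowers the barrier in 64, raises it in 16 and leaves it about the same in 20: this step belongs to the 64 with the lower barrier; in SMD acetonitrile lowers this step's barrier.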